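`C[C@@H:3]1[CH:4]=[C:2](Br)[CH2:1][C:5]1=[O:6]`

The bonds to account for are C3-C5 and C1-C5, in `C[C@@H:3]1[CH:4]=[C:2](Br)[CH2:1][C:5]1=[O:6]>>C/[CH:3]=[CH:4]/[C:2](Br)=[CH2:1].[C-:5]#[O+:6]`. The step drawn here, read from left to right, is a cheletropic loss of carbon monoxide from a cyclic ketone to a diene. The reactant, `C[C@@H:3]1[CH:4]=[C:2](Br)[CH2:1][C:5]1=[O:6]`, is a ketone with a five-membered ring that also holds one carbon-carbon double bond. Going round that ring from the carbonyl carbon, the atoms are C5, C3, C4, C2 and C1, with C1 joined back to C5. The carbonyl carbon C5 carries O6 and has two ring neighbours of different kinds. On one side stands C3, which bears one hydrogen and a methyl group and is a stereocentre as drawn. On the other side stands C1, a methylene group. C4 is bonded to C3, bears one hydrogen and is double-bonded to C2. C2 bears the bromine atom and is bonded to C1. The methyl group therefore sits on a carbon next to the carbonyl group, and the bromine sits on an alkene carbon one atom removed from it on the other side of the ring.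

Two bonds break, C3-C5 and C1-C5, and both are single bonds to C5. No bond forms between atoms that are apart in the reactant. C5 leaves with O6 as carbon monoxide, `[C-:5]#[O+:6]`, drawn with a triple bond between the two atoms, a formal negative charge on C5 and a formal positive charge on O6. The four remaining ring carbons stay joined as an open chain, C3, C4, C2 and C1, and this chain is the backbone of the diene `[CH2:1]=[C:2](Br)/[CH:4]=[CH:3]/C`. In that diene, C3-C4 rises to a double bond, C2-C1 rises to a double bond, and C4-C2 drops to a single bond. The methyl group stays on C3 and the bromine atom stays on C2. C3 is an alkene carbon in the product and no longer a stereocentre, and the C3-C4 double bond is drawn trans. C1 ends as a terminal methylene group. The calculation followed the path from the saddle point down to both ends, with the ketone at one end and the diene and carbon monoxide at the other.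

A bond's progress is the share made of its change in Wiberg bond order from end to end of the path; the energies, electronic, in the gas phase, at B3LYP-D3(BJ)/def2-SVP, count from the minimum at the reactant end of the path. 51.5 kcal/mol up to the saddle point, +27.0 kcal/mol from end to end of the path. The saddle point in numbers: C3-C5 2.14 Å (bond order 0.39) and C1-C5 2.10 Å (bond order 0.42). 57%: so far, on the mean, the two breaking bonds have come at the saddle point; over 333 steps of the class, computed alike, the median is 58%, and the middle eight tenths run from 56% to 60%: this step lies at the lower edge of that span, within a point of its end. Up to a reaction energy of +28.4 kcal/mol, their median, these steps make up the less uphill half, with saddle points at a median of 57%; the other half at 58%: within a point of each other: in this class the two halves do not part; this step is of the less uphill half. Its class beside two others computed alike, in the order of their median reaction energies; each gives that median and the median of how far the bonds have come at the saddle points: a Diels-Alder reaction, 3,848 steps: -34.9 kcal/mol, 35%; a [2+2] cycloaddition of a ketene with a carbonyl compound to a beta-lactone, 342 steps: -30.7 kcal/mol, 34%; this step's class, 333 steps: +28.4 kcal/mol, 58%. On a next step of this step's class allow for 2 points to either side of the class's median: eight of ten or more of its steps lie within that.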